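`[CH2:1]=[S+:8][O-:7].C[C:9]#[CH:3]`

Both reactions start from the same partner, `[CH2:1]=[S+:8][O-:7]`, which carries a formal positive charge on S8 and a formal negative charge on O7. In both, this partner meets a terminal alkyne whose end carbon C3 bears a hydrogen. The connectivity of the product is also common to the pair. C1-C9 forms, O7-C3 forms, C1-S8 drops to a single bond, and the triple bond C9-C3 drops to a double bond. The product holds a ring of five atoms: C1, S8, O7, C3 and C9.

One thing is changed, the group on C9. The methyl member has the alkyne `[CH:3]#[C:9]C`, with the group joined to C9 through carbon. The methoxy member has the alkyne `[CH:3]#[C:9]OC`, with the group joined to C9 through oxygen. The group therefore sits directly on a reacting atom, the carbon at which C1-C9 forms, and next to C3, the carbon at which O7-C3 forms.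

What does this one change do to the barrier? What happens at the new bond on the substituted carbon, and what at the new bond one atom further from the group? Where in the reacting atoms does the charge differ between the two transition states?

The barrier comes first. Throughout, unless something else is named, an energy here is an electronic energy at ωB97M-V/def2-TZVP on geometries from B3LYP-D3(BJ)/def2-SVP in the gas phase, and a barrier is counted from the separated molecules. In the calculation, from the methoxy member to the methyl member the barrier in electronic energy above the separated molecules at ωB97M-V/def2-TZVP//B3LYP-D3(BJ)/def2-SVP in the gas phase goes up by 2.1 kcal/mol, from 22.5 kcal/mol to 24.6 kcal/mol. Beside this stands a second comparison: the barrier in electronic energy above the separated molecules at B3LYP-D3(BJ)/def2-SVP in the gas phase for the methyl member, 14.4 kcal/mol, is higher than that for the methoxy member, 12.6 kcal/mol.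

The transition states come next, and for these, by bond order is meant the Wiberg bond order in the IAO basis, by charge the IAO charge, at B3LYP-D3(BJ)/def2-SVP. As to their position on the path, the transition state is early in both members. The inspection opens at the carbon that bears the group. In the optimised structures, C1-C9 at the transition state of the methoxy member, 2.09 Å, is shorter than that bond at the transition state of the methyl member, 2.18 Å. Then comes the new bond at the neighbouring carbon, where O7-C3 at the transition state of the methoxy member, 2.38 Å, is longer than that bond at the transition state of the methyl member, 2.20 Å. Both members end at the five-membered ring, and the reaction energy in electronic energy between the separate, relaxed molecules of the two sides at ωB97M-V/def2-TZVP//B3LYP-D3(BJ)/def2-SVP in the gas phase for the methyl member, -50.1 kcal/mol, is higher than that for the methoxy member, -56.6 kcal/mol.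

The charges on the reacting atoms remain to be read. At the two atoms of the partner that take up new bonds or bear the methylene end, the comparison is short: the two members are about the same in the charge on C1 and the charge on O7, all at the transition state. The two alkyne carbons remain. At the atom that bears the group, the charge on C9 at the transition state of the methyl member, -0.05 e, is more negative than that at the transition state of the methoxy member, 0.13 e. At the terminal carbon, the charge on C3 at the transition state of the methoxy member, -0.26 e, is more negative than that at the transition state of the methyl member, -0.14 e.

Does the charge on C3 go along with the barrier in this pair?

In this pair the lower barrier in electronic energy above the separated molecules at ωB97M-V/def2-TZVP//B3LYP-D3(BJ)/def2-SVP in the gas phase goes with the more negative charge on C3 at the transition state.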